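The forecaster could see the drawn structures and the two bonds that change; it could see no computed energy and no computed length. The reaction is `[C@H]1(O)[C@@H](O)[C@H]([N:1](CCC[CH2:4][Br:7])C[C@@H]1O)CNC(/C=C/c1cc(Br)ccc1OC)=O>>C(/C(NC[C@@H]1[C@H](O)[C@@H]([C@H](C[N+:1]21CCC[CH2:4]2)O)O)=O)=C\c1cc(Br)ccc1OC.[Br-:7]`. In kind, the step is a displacement of bromide by an amine of the same chain, which closes a ring. The reactant carries a six-membered ring with one nitrogen and three hydroxyl groups, and an amide stands on a side chain of that ring. The ring nitrogen N1 also bears a four-carbon chain, and the terminal carbon of this chain, C4, carries Br7. N1-C4 forms and C4-Br7 breaks. The product carries a second ring, with five members. N1 belongs to both rings and bears a formal positive charge, and bromide stands apart as an anion.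

The forecaster reasoned that turning a neutral molecule into a separated cation and anion would be costly in the gas phase. It thought that the four-carbon tether would hold the nitrogen lone pair close to the backside of the carbon-bromine bond. It judged bromide a good leaving group and the tertiary amine reasonably nucleophilic. The forecaster expected the main help from the neighbouring hydroxyl groups and the amide hydrogen, which should reach the departing bromide through weak contacts as it gains charge. Such contacts should be worth less in the reactant, where the bromine would be almost neutral. The forecaster concluded that these aids would reduce the cost of separating the charges. For the transition state, the forecaster reasoned that considerable charge development would require a stretched carbon-bromine bond. It expected the forming nitrogen-carbon bond to stay clear of its final length.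

A neural network potential named OrbMol v2 provided the energies and coordinates. Counting starts at the minimum on the reactant side, with gas-phase free energy (1 atm, 298 K, Grimme's treatment of low modes). For the ring closure, the calculation arrives at a barrier that comes to 19.8 kcal/mol. The blind guess of 21.0 kcal/mol for the barrier came out 1.2 kcal/mol too high. The balance of the step is a -2.2 kcal/mol reaction energy between the minima at either end, where the products remain together as an ion pair. The barrier is that of a single initial conformer.

Now the geometry. Bond orders are of Wiberg's kind, from GFN2-xTB. The two changing bonds appear as N1-C4 with a bond order of 0.30 at the saddle and C4-Br7 with a bond order of 0.58. Around C4, the optimised structures give C4-Br7 measuring 1.96 Å at the reactant end and a C4-Br7 distance of 2.45 Å at the saddle point. The forecast of 2.55 Å for C4-Br7 lay 0.10 Å too long. The forming bond shows N1-C4 of length 1.51 Å at the path's product end, set against an N1-C4 distance of 2.08 Å in the transition state. The forecast of 2.12 Å for N1-C4 was 0.04 Å too long. The potential imitates ωB97M-V with def2-TZVPD.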